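How far along its path does the saddle point of this rearrangement lie, and does the step go with the others of its class?

Start with what sits on and next to the reacting atoms, as drawn in `C1CC1[C:9]([O:5][CH2:8][CH:2]=[CH2:6])=[S:1]>>C1CC1[C:9](=[O:5])[S:1][CH2:6][CH:2]=[CH2:8]`. The carbon C9 carries a cyclopropyl group, and apart from hydrogen that is the one substituent on the reacting atoms. The cyclopropyl ring has three carbons, and one of them is bonded directly to C9. C9 also holds the two heteroatoms: S1 by a double bond and O5 by a single bond. S1 bears nothing else. O5 carries an allyl group through C8. In that allyl group C8 is a methylene carbon, C2 bears one hydrogen, and C6 is a methylene end, double-bonded to C2. Only hydrogen sits on those three carbons.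

As drawn, from left to right, this step is a concerted [3,3] rearrangement of an O-allylic thiono compound to the S-allylic thiolo compound.

Now walk along the chain of atoms: S1, C9, O5, C8, C2, C6. S1 and C6 stand at its two ends, and in the reactant they are not bonded to each other. One bond forms and one breaks. S1-C6 forms, joining the sulfur to the methylene end of the carbon-carbon double bond. O5-C8 breaks, which frees the oxygen from the allyl group. The bonds in between change in the same step. S1-C9 drops to a single bond and C9-O5 rises to a double bond, so the carbon-sulfur double bond of the reactant gives way to the carbonyl group of the product. In the allyl group, C2-C6 drops to a single bond and C8-C2 rises to a double bond.

The allyl group now hangs on S1 through C6, the carbon that was its other end, and C8 has become the methylene end of the new double bond. The cyclopropyl group stays on C9, and none of its bonds forms or breaks. At the saddle point the six atoms S1, C9, O5, C8, C2 and C6 form a ring, in a boat shape. How far have S1-C6 and O5-C8 come at that point, and how does this step stand among its like?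

A bond's progress is the share made of its change in Wiberg bond order from end to end of the path; the energies, electronic, in the gas phase, at B3LYP-D3(BJ)/def2-SVP, count from the minimum at the reactant end of the path. The step has a barrier of 28.0 kcal/mol and a reaction energy of -10.1 kcal/mol. The saddle point in numbers: S1-C6 2.54 Å (bond order 0.33) and O5-C8 1.90 Å (bond order 0.43). 43%: so far, on the mean, the two forming and breaking bonds have come at the saddle point; over 205 steps of the class, computed alike, the median is 42%, and the middle eight tenths run from 40% to 44%: this step lies at the upper edge of that span, within a point of its end. Up to a reaction energy of -11.7 kcal/mol, their median, these steps make up the more downhill half, with saddle points at a median of 41%; the other half at 43%: 2 points apart, the more downhill half the less far along, but step by step the tie is weak (a correlation of +0.47 between reaction energy and progress; under +0.50): in this class the two halves do not part clearly; this step is of the less downhill half. Three classes, computed alike and ordered by their median reaction energies, each with that median and, behind it, the median of how far the bonds have come at its saddle points: 127 steps of the kind a 1,2-shift of hydrogen in a singlet carbene: -55.2 kcal/mol, 48%; this step's own class, 205 steps: -11.7 kcal/mol, 42%; 648 steps of the kind a [1,5]-sigmatropic hydrogen shift: -1.4 kcal/mol, 49%. In 0 of every 100 steps of this step's class the bond that stands in S1-C6's place is further along at the saddle point than the one in O5-C8's, in 77 the other way round; in 23 the two are level or no call can be made; in this step O5-C8 is the further along. On a next step of this step's class allow for 2 points to either side of the class's median: eight of ten or more of its steps lie within that.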